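How far does this step's barrier move between two kinds of calculation, and what should I allow for on a next step of the same class?

Start with the drawing: `C[Si](C)(C)[C:1]1=[CH:3][C@@H:8]2[O:6][C:9](=O)[C@H:5]1[CH:2]=[CH:4]2>>C[Si](C)(C)[c:1]1[cH:3][cH:8][cH:4][cH:2][cH:5]1.O=[C:9]=[O:6]`. A trimethylsilyl group sits on C1, one end of the C1-C3 double bond, and C1 is bonded to C5. C5 and C8 are the two bridgehead carbons, each bearing one hydrogen. C5 carries the carbonyl carbon C9 of the lactone bridge, and C8 carries that bridge's ring oxygen O6. The step drawn here, read from left to right, is a retro-Diels-Alder loss of carbon dioxide from the bicyclic adduct of a 2-pyrone and an alkyne. Three bridges join C5 and C8: C1 and C3, C2 and C4, and C9 and O6. The last of these is the one that departs. Two bonds break, C5-C9 and C8-O6. The six-membered carbon ring C1, C3, C8, C4, C2, C5 becomes a benzene ring, with the trimethylsilyl group on C1 and one hydrogen on each of the other five carbons. O6-C9 rises to a double bond, and C9 departs as carbon dioxide, double-bonded to O6 and to its carbonyl oxygen.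

Geometries from B3LYP-D3(BJ)/def2-SVP; on them electronic energies in the gas phase, barriers from the reactant at its lowest located minimum. From B3LYP-D3(BJ)/def2-SVP to ωB97M-V/def2-TZVP this step's barrier goes from 13.9 kcal/mol to 19.2 kcal/mol: by +5.3 kcal/mol. For that change the class's median is +4.8 kcal/mol over 357 steps computed alike; eight of ten lie between +4.3 kcal/mol and +5.3 kcal/mol; this step lies at the upper edge of that span. Add the class's median to a barrier at B3LYP-D3(BJ)/def2-SVP: in eight of ten or more of these steps the sum lay within 0.5 kcal/mol of the barrier at ωB97M-V/def2-TZVP; on a next step of the class allow for as much. This step's own barriers, 13.9 kcal/mol at B3LYP-D3(BJ)/def2-SVP and 19.2 kcal/mol at ωB97M-V/def2-TZVP, differ by 5.3 kcal/mol; adding the median gives 18.7 kcal/mol and leaves 0.5 kcal/mol: within the allowance. This step is itself among the 357 steps counted.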